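The azide `Fc1c(F)c(F)c([N:5]=[N+:4]=[N-:8])c(F)c1F` carries at N5 a benzene ring whose five other positions all hold fluorine. N4 is the central nitrogen of the chain, and N8 stands at its free end with no group on it. The alkyne `FC(F)[C:7]#[CH:9]` has two distinct ends: C7 bears the difluoromethyl group, and C9 bears a single hydrogen.

Which atom meets which? The reaction as drawn settles that: `Fc1c(F)c(F)c([N:5]=[N+:4]=[N-:8])c(F)c1F.FC(F)[C:7]#[CH:9]>>Fc1c(F)c(F)c(-[n:5]2[n:4][n:8][c:7](C(F)F)[cH:9]2)c(F)c1F`.

As drawn, from left to right, this step is a 1,3-dipolar cycloaddition of an azide to an alkyne.

The two new bonds are N5-C9 and N8-C7. The nitrogen with the fluorinated ring is now bonded to the carbon with the hydrogen, and the free end of the chain to the carbon with the difluoromethyl group. N5, N4, N8, C7 and C9 make up the five-membered ring of the product.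

That leaves the energies open. How high is the barrier on the way to this ring, how far does its number depend on the level of theory, and where does the product lie at each level? The saddle point and the minima on both sides were optimised at B3LYP-D3(BJ)/def2-SVP, and each other level named below is a single point on those structures.

First, the barrier. Unless something else is named, barriers are counted from the separated molecules and given in electronic energy, in the gas phase, at B3LYP-D3(BJ)/def2-SVP. For this step the calculation finds a barrier of 10.8 kcal/mol above the separated molecules, in electronic energy at B3LYP-D3(BJ)/def2-SVP in the gas phase. Taking the basis sets one after another, the first single point gives a barrier of 9.4 kcal/mol above the separated molecules, in electronic energy at B3LYP-D3(BJ)/6-31G(d)//B3LYP-D3(BJ)/def2-SVP in the gas phase. The second single point gives a barrier of 14.6 kcal/mol above the separated molecules, in electronic energy at B3LYP-D3(BJ)/def2-TZVP//B3LYP-D3(BJ)/def2-SVP in the gas phase.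

Where does the product lie relative to the starting molecules? In the same order of levels, the step has a -73.3 kcal/mol reaction energy between the separate, relaxed molecules of the two sides, in electronic energy at B3LYP-D3(BJ)/def2-SVP in the gas phase. Next comes a -75.0 kcal/mol reaction energy between the separate, relaxed molecules of the two sides, in electronic energy at B3LYP-D3(BJ)/6-31G(d)//B3LYP-D3(BJ)/def2-SVP in the gas phase. Last stands a -65.8 kcal/mol reaction energy between the separate, relaxed molecules of the two sides, in electronic energy at B3LYP-D3(BJ)/def2-TZVP//B3LYP-D3(BJ)/def2-SVP in the gas phase.

How far does each single-point barrier stand from the one at the geometry's own level? With B3LYP-D3(BJ)/def2-SVP as the reference, B3LYP-D3(BJ)/6-31G(d)//B3LYP-D3(BJ)/def2-SVP gives a barrier, counted from the separated molecules, that is 1.4 kcal/mol lower, in electronic energy in the gas phase. Turning to the second single point, with B3LYP-D3(BJ)/def2-SVP as the reference, B3LYP-D3(BJ)/def2-TZVP//B3LYP-D3(BJ)/def2-SVP gives a barrier, counted from the separated molecules, that is 3.8 kcal/mol higher, in electronic energy in the gas phase.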